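Bonds to be made and broken, by atom label, for this reaction: `C[c:11]1[n:5][cH:1][cH:6][n:10][n:4]1.COC(=O)O[CH:3]=[CH2:2]>>COC(=O)O[C@@H:3]1[C@H:6]2[CH:1]=[N:5][C@:11](C)([N:4]=[N:10]2)[CH2:2]1`. The step drawn here, read from left to right, is a Diels-Alder reaction of an azine with an alkene. Two bonds form: C11-C2 and C6-C3. Nothing is cut outright; every other change is a change of bond order inside the two molecules.

The azine `C[c:11]1[n:5][cH:1][cH:6][n:10][n:4]1` is a six-membered ring of three carbons and three nitrogens. Going round it: C11, N5, C1, C6, N10, N4, and back to C11. C11 carries the methyl group and stands between N4 and N5. C1 and C6 each carry one hydrogen. C11 and C6 lie three bonds apart along either path round the ring, and these are the two ring atoms that gain a carbon partner.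

The alkene `[CH2:2]=[CH:3]OC(=O)OC` has its double bond between C2 and C3. C2 is a methylene end with two hydrogens. C3 carries one hydrogen and the oxygen of a methyl carbonate group, and that group stays as drawn. The methylene end C2 joins the methyl-bearing C11, and the oxygen-bearing C3 joins C6.

In the azine ring, C11-N4 drops to a single bond, C11-N5 drops to a single bond, N10-C6 drops to a single bond and C1-C6 drops to a single bond. C2-C3 drops to a single bond as well. N4-N10 rises to a double bond, and N5-C1 rises to a double bond.

The product `COC(=O)O[C@H:3]1[CH2:2][C@:11]2(C)[N:5]=[CH:1][C@H:6]1[N:10]=[N:4]2` is a bridged bicycle: C6 and C11 are now bridgeheads with four single bonds each, joined by three bridges of two atoms, one of them the new saturated C2-C3 link with the carbonate on C3.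

The geometries come from B3LYP-D3(BJ)/def2-SVP; the barriers, electronic energies in the gas phase, count from the separated molecules. This step's barrier reads 27.2 kcal/mol at B3LYP/def2-SVP and 17.5 kcal/mol at B3LYP-D3(BJ)/def2-SVP, a move by -9.7 kcal/mol. In its class, 221 steps computed alike, the same change comes to -10.9 kcal/mol in the median and to between -12.2 kcal/mol and -9.5 kcal/mol in eight of ten: this step lies inside that span. For a next step of this class computed alike: add the class's median to the barrier at B3LYP/def2-SVP and allow for 1.4 kcal/mol: so near the sum came to the barrier at B3LYP-D3(BJ)/def2-SVP in eight of ten or more of these steps. Tried on this step: 16.3 kcal/mol expected, 17.5 kcal/mol found at B3LYP-D3(BJ)/def2-SVP: off by 1.2 kcal/mol, inside the allowance.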